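`C[C:1]#[N+:7][C-:9](c1ccc(Cl)cc1)[CH:2]=[C:4](C)[CH3:10]`

The question is which bonds this step changes between its named atoms and what barrier the calculation assigns to it. In the reactant, C1 carries a methyl group and is triply bonded to N7. N7 bears the formal positive charge and is joined to C9, which bears the formal negative charge. C9 also carries a para-chlorophenyl group and the vinyl carbon C2. C2 holds one hydrogen and is doubly bonded to C4. C4 carries a methyl group and C10, a second methyl carbon, which holds H10 among its three hydrogens. The reaction as drawn is `C[C:1]#[N+:7][C-:9](c1ccc(Cl)cc1)[CH:2]=[C:4](C)[CH3:10]>>C/[CH:1]=[N:7]/[C:9](c1ccc(Cl)cc1)=[CH:2]\[C:4](C)=[CH2:10]`. The step drawn here, read from left to right, is a [1,6] shift of hydrogen from a methyl group, cis to the dipole on the far carbon of the vinyl group, to the nitrile carbon of a C-vinyl nitrile ylide, giving a 2-azatriene. The chain that H10 crosses runs C10, C4, C2, C9, N7, C1, six atoms counted from end to end. H10-C10 breaks and H10-C1 forms, as H10 passes from C10 to C1. C1 had no hydrogen in the reactant; in the product it holds H10 beside its methyl group, and its bond to N7 is drawn double. C10-C4 rises to a double bond, which makes C10 a methylene end with two hydrogens. C4-C2 drops to a single bond. C2-C9 rises to a double bond. The product carries no formal charge on N7 or C9, and it is an isomer of the reactant. Every structure stays as optimised in the gas phase; a solvent model changes the energy alone; the zero of every barrier is the reactant at its lowest located minimum; the level is B3LYP-D3(BJ)/def2-SVP throughout, and the kind of energy is electronic. This step has a barrier of 11.5 kcal/mol in a conductor-like polarizable continuum model of acetonitrile and one of 12.0 kcal/mol in the SMD (solvation model based on density) continuum model of acetonitrile: a change of +0.5 kcal/mol. In the class as counted, 166 steps, the barrier shifts by a median of +0.6 kcal/mol, in eight of ten steps by +0.5 kcal/mol to +0.8 kcal/mol; this step is one of the counted; it lies at the lower edge of that span. Should a further step of the class come up, add 0.6 kcal/mol to the value in the conductor-like model of acetonitrile, and the result estimates that step's barrier in the SMD model of acetonitrile; the margin that goes with the estimate is 0.2 kcal/mol, the farthest that the span runs from its median; no error of a continuum model is in that margin, only the spread of the shift. Taking this step as the case, 11.5 kcal/mol plus 0.6 kcal/mol is 12.1 kcal/mol, while the SMD model of acetonitrile gives 12.0 kcal/mol, so that 0.1 kcal/mol lies between the two, inside the margin; the barrier in the conductor-like model of acetonitrile, left as it is, lies 0.5 kcal/mol from the value computed in the SMD model of acetonitrile.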